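I begin at the reactant end of the path. Two partners stand here. One is `Br[C:1]#[N+:9][O-:4]`. C1 carries bromine. C1 is triple-bonded to N9, and N9 is bonded to O4. N9 has the formal plus charge and O4 the formal minus charge. The three atoms C1, N9 and O4 form a chain, with C1 and O4 at its ends. The other partner is `CC(C)(C)C(=O)[CH:8]=[CH2:7]`. C7 is the methylene end of a carbon-carbon double bond. C8 is the other end of it, and C8 carries a hydrogen and a ketone carbonyl. That carbonyl carbon also carries a tert-butyl group.

As drawn, from left to right, this step is a 1,3-dipolar cycloaddition of a nitrile oxide to an alkene.

I write down the product: `CC(C)(C)C(=O)[C@H:8]1[C:1](Br)=[N:9][O:4][CH2:7]1`. I read it atom by atom. C1 is bonded to C8, and O4 is bonded to C7. So C1-C8 forms and O4-C7 forms: two new bonds. The ends of the chain have joined the two alkene carbons. A ring of five atoms closes: C1, N9, O4, C7, C8. C8-C7 drops to a single bond. C1-N9 is triple as drawn in the reactant and double as drawn in the product. Bromine stays on C1. The ketone group stays on C8, and C7 is now the ring methylene next to O4. Nothing leaves: the product holds every atom of both partners.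

I will track the two new bonds by length and by bond order. Here bond orders are Wiberg bond orders in the IAO basis.

Three questions are open. How high is the barrier? Where on the path does the transition state lie? Do C1-C8 and O4-C7 change together, or one after the other?

Answers need energies, and energies are given in electronic energy at B3LYP-D3(BJ)/def2-SVP in the gas phase, unless something else is named, and a barrier is counted from the complex of the two partners.

I step onto the path. The pairs to watch are C1 with C8 and O4 with C7. At 25% of the stretch of the path in which the bonds change the electronic energy at B3LYP-D3(BJ)/def2-SVP in the gas phase is 10.5 kcal/mol above the complex of the two partners, with C1-C8 at 2.44 Å (bond order 0.15), O4-C7 at 2.32 Å (0.17).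

Next I look for the top of the path. How high is it? The calculation finds a barrier in electronic energy above the complex of the two partners at B3LYP-D3(BJ)/def2-SVP in the gas phase that comes to 11.2 kcal/mol. Beside it stands a barrier in electronic energy above the complex of the two partners at ωB97M-V/def2-TZVP//B3LYP-D3(BJ)/def2-SVP in the gas phase that comes to 13.9 kcal/mol.

Where on the path does that saddle point sit? The transition state comes at 35% of the stretch of the path in which the bonds change. Judged by how far the bond changes have come, the transition state is early.

Now the order of the two new bonds. I take the saddle point again. At the transition state, O4-C7 and C1-C8 are about equally far along. Then I take the whole stretch. C1-C8 is half changed at 54% of the stretch of the path in which the bonds change, and O4-C7 is half changed at 54% of that stretch. Along the path O4-C7 and C1-C8 change together.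

I note that and walk on. Next I look past the saddle point, at the same two pairs of atoms.

At 77% of the stretch of the path in which the bonds change the electronic energy at B3LYP-D3(BJ)/def2-SVP in the gas phase is 10.3 kcal/mol below the complex of the two partners, with C1-C8 at 1.85 Å (bond order 0.76), O4-C7 at 1.79 Å (0.72). At 77% of that stretch the path is not yet at its end: the energy there lies 30.9 kcal/mol above the minimum at the product end of the path. The step has a -41.2 kcal/mol reaction energy in electronic energy between the minima at the two ends of the path at B3LYP-D3(BJ)/def2-SVP in the gas phase. For steps of this kind the more reliable ωB97M-V/def2-TZVP puts the reaction energy about 10 kcal/mol lower than B3LYP-D3(BJ)/def2-SVP does, which would make it about -51 kcal/mol for this step.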